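Let's start with the bonds in this step: `C/[C:3](=[N:2]\c1ccccc1)[N-:5][N+:7]#[C:1]c1cccnc1>>C[c:3]1[n:2](-c2ccccc2)[c:1](-c2cccnc2)[n:7][n:5]1`. One bond has to be made, C1-N2, and as drawn none has to be broken. Is that all there is to see? Look again at the left side. N2 carries the phenyl ring and is drawn double to C3, which carries the methyl group. C3 is joined to N5, N5 is joined to N7, and N7 is drawn triple to C1, which carries the pyridine ring. N5 has a formal minus charge and N7 a formal plus charge. N2 and C1 stand at the two ends of one chain, so joining them closes a ring. On the right you see a neutral molecule with a five-membered ring. C3-N2, C1-N7 and N5-C3 look different there, now that they stand in the ring. The step drawn here, read from left to right, is a ring closure of an N-imidoyl nitrile imine to a 4H-1,2,4-triazole.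

Two questions are open. How high is the climb from the open chain to the ring? And how much does that number move when you change the level of theory on the same geometries? One saddle point can carry several numbers for its barrier, all of them correct, so you have to say which one you mean. For what comes next, the level is ωB97M-V/def2-TZVP//B3LYP-D3(BJ)/def2-SVP in the gas phase, the energies are given in electronic energy and a barrier is counted from the minimum at the reactant end of the path, unless something else is named. For this closure the calculation finds a 3.4 kcal/mol barrier above the minimum at the reactant end of the path, in electronic energy at ωB97M-V/def2-TZVP//B3LYP-D3(BJ)/def2-SVP in the gas phase.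

What do other levels make of the same saddle point? With the saddle point and the minima on both sides kept as optimised at B3LYP-D3(BJ)/def2-SVP, the barrier in electronic energy above the minimum at the reactant end of the path in the gas phase comes to 4.0 kcal/mol at B3LYP-D3(BJ)/def2-SVP, 4.6 kcal/mol at M06-2X/6-31G(d), 3.8 kcal/mol at ωB97X-D/6-311+G(d,p), 4.3 kcal/mol at ωB97X-D/def2-TZVP and 3.4 kcal/mol at ωB97M-V/def2-TZVP. How does each one compare with the level that produced the geometries? Take them one at a time. Set against B3LYP-D3(BJ)/def2-SVP, M06-2X/6-31G(d)//B3LYP-D3(BJ)/def2-SVP moves the barrier, counted from the minimum at the reactant end of the path, by 0.6 kcal/mol: the two values count as about the same; both barriers are in electronic energy in the gas phase. Next, set against B3LYP-D3(BJ)/def2-SVP, ωB97X-D/6-311+G(d,p)//B3LYP-D3(BJ)/def2-SVP moves the barrier, counted from the minimum at the reactant end of the path, by 0.2 kcal/mol: the two values count as about the same; both barriers are in electronic energy in the gas phase. Then, set against B3LYP-D3(BJ)/def2-SVP, ωB97X-D/def2-TZVP//B3LYP-D3(BJ)/def2-SVP moves the barrier, counted from the minimum at the reactant end of the path, by 0.3 kcal/mol: the two values count as about the same; both barriers are in electronic energy in the gas phase.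

Where does the step lead? You arrive at the triazole on the right. The step has a reaction energy of -59.9 kcal/mol between the minima at the two ends of the path, in electronic energy at ωB97M-V/def2-TZVP//B3LYP-D3(BJ)/def2-SVP in the gas phase. It has a reaction energy of -51.3 kcal/mol between the minima at the two ends of the path, in electronic energy at B3LYP-D3(BJ)/def2-SVP in the gas phase.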